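All four paths begin from the same pair of molecules, the diene `CO[c:3]1[cH:9][cH:1]o[cH:6]1` and the dienophile `CO/[CH:8]=[CH:2]/C#N`. In the diene, C1 and C6 are the two carbons joined to the ring oxygen, C3 carries a methoxy group and stands next to C6, and C9 lies between C1 and C3. In the dienophile, C8 carries a methoxy group and C2 carries the cyano group. On every path two bonds form, each joining one of the carbons beside the ring oxygen to one end of the dienophile, and the reacting atoms form a ring of six atoms at the transition state. The drawn products share one frame as well: C9-C3 rises to a double bond, C1-C9, C3-C6 and C2-C8 drop to single bonds, and the ring oxygen ends up as a bridge across a new six-membered carbon ring.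

The fork lies in which end meets which. The para pairing, drawn here in its endo form as `CO[c:3]1[cH:9][cH:1]o[cH:6]1.CO/[CH:8]=[CH:2]/C#N>>CO[C:3]1=[CH:9][C@H:1]2O[C@@H:6]1[C@H:8](OC)[C@H:2]2C#N`, has C1-C2 and C6-C8 as its new bonds. The meta pairing, drawn in its endo form as `CO[c:3]1[cH:9][cH:1]o[cH:6]1.CO/[CH:8]=[CH:2]/C#N>>CO[C:3]1=[CH:9][C@@H:1]2O[C@H:6]1[C@H:2](C#N)[C@H:8]2OC`, has C1-C8 and C6-C2. Each pairing also has an exo path, with the cyano group as the reference group for the two names: the exo meta path ends in `COC1=C[C@@H]2O[C@H]1[C@@H](C#N)[C@@H]2OC` and the exo para path in `COC1=C[C@@H]2O[C@H]1[C@H](OC)[C@H]2C#N`. That gives four paths from one starting pair. Which of them shows the lowest barrier? How long is each new bond at each transition state? And do the charges on the two dienophile carbons differ from path to path?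

The endo para path is the place to begin: C1-C2 at the transition state of the endo para path, 2.44 Å, is longer than C6-C8, 1.82 Å. The meta pairing brings the other two bonds into play, and C1-C8 at the transition state of the endo meta path, 1.93 Å, is shorter than C6-C2, 2.31 Å. Its exo counterpart has those same two bonds: C6-C2 at the transition state of the exo meta path, 2.16 Å, is longer than C1-C8, 2.10 Å. The fourth path returns to the para pairing: C1-C2 at the transition state of the exo para path, 2.31 Å, is longer than C6-C8, 1.89 Å.

Now for the heights of these four saddle points. The setting, unless another is named: electronic energy, ωB97M-V/def2-TZVP//B3LYP-D3(BJ)/def2-SVP, the gas phase, with a barrier measured from the separated molecules. Across the series, in rising order of the barrier in electronic energy above the separated molecules at ωB97M-V/def2-TZVP//B3LYP-D3(BJ)/def2-SVP in the gas phase: the endo para path, 21.8 kcal/mol; the exo meta path, 23.4 kcal/mol, and the exo para path, 23.6 kcal/mol, and the endo meta path, 23.9 kcal/mol, about the same. The four barriers show a range of 2.1 kcal/mol between the lowest and the highest value of the barrier in electronic energy above the separated molecules at ωB97M-V/def2-TZVP//B3LYP-D3(BJ)/def2-SVP in the gas phase in the series. For one endo and one exo path of opposite pairing, the barrier in electronic energy above the separated molecules at ωB97M-V/def2-TZVP//B3LYP-D3(BJ)/def2-SVP in the gas phase of the exo meta path lies 1.6 kcal/mol above that of the endo para path. The endo para path is favoured over the exo meta path, of the paths computed. What of the products, counted against the starting pair? In rising order of the reaction energy in electronic energy between the separate, relaxed molecules of the two sides at ωB97M-V/def2-TZVP//B3LYP-D3(BJ)/def2-SVP in the gas phase: the endo para path, -14.6 kcal/mol, and the endo meta path, -14.5 kcal/mol, and the exo para path, -14.3 kcal/mol, and the exo meta path, -13.9 kcal/mol, about the same.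

The transition states themselves remain to be compared. The bond orders are of Wiberg's kind, in the IAO basis and the charges are IAO charges, at B3LYP-D3(BJ)/def2-SVP. For their position along the path, the transition state is central in all four paths. Which new bond has come further in the para pairing? At the transition state of the endo para path, C6-C8 is further along than C1-C2. In the same way, at the transition state of the exo para path, C6-C8 is further along than C1-C2. The last question concerns the two dienophile carbons, taken path by path. The calculation has a charge of -0.33 e on C2 at the transition state of the endo para path and a charge of 0.10 e on C8. The next path shows a charge of -0.28 e on C2 at the transition state of the endo meta path and a charge of 0.08 e on C8. The third has a charge of -0.23 e on C2 at the transition state of the exo meta path and a charge of 0.06 e on C8. The fourth shows a charge of -0.30 e on C2 at the transition state of the exo para path and a charge of 0.08 e on C8.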